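A: What does this step do, and what does it cost: `O[C@]1(c2c(Oc3cncc(C)c3)[c:4]c(N(C(NC)=O)C[CH:8]=[CH2:3])nc2)C[C@@H](O)C1>>O(c1cncc(c1)C)c1[c:4]2[C@@H:8](CN(C(NC)=O)c2ncc1[C@]1(O)C[C@H](O)C1)[CH2:3]`?

B: Begin with the drawing of the reactant. C4 is the radical carbon of the pyridine ring. One ring neighbour of C4 carries a nitrogen, and that nitrogen bears the allyl group and a carbonyl group with a methylamino group on it. The other ring neighbour of C4 carries an oxygen, which links it to a methylpyridine ring. C8 is the inner carbon of the allyl double bond and sits on the methylene group next to the nitrogen. C3 is the terminal methylene carbon of that double bond. Between C4 and C8 stand three atoms: the ring carbon, the nitrogen and the methylene carbon.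

In kind, the step is an attack of an aryl radical on an allyl group that closes a five-membered ring.

Now compare the two sides. C8-C4 forms, and C3-C8 falls to a single bond. In the product, C3 is drawn as a methylene radical on C8.

Two questions are open. How long are these two bonds at the saddle point? And what is the energy of the step?

Take the geometry. For the double bond, the optimised structure shows C3-C8 measuring 1.32 Å at the path's reactant end. Next comes C3-C8 at 1.35 Å at the saddle, beside C8-C4 measuring 2.31 Å in the transition structure. The third picture has a C8-C4 distance of 1.52 Å at the path's product end and C3-C8 at 1.49 Å at the product end.

Now the energy. For what comes next, the measure is gas-phase electronic energy, from the minimum at the start of the path. A neural network potential named OrbMol v2 produced coordinates and energies. The step faces a barrier that comes to 2.6 kcal/mol. For the step as a whole, the calculation yields a reaction energy of -32.1 kcal/mol from the first minimum to the last. The path began from a single initial conformer. The potential mimics ωB97M-V in def2-TZVPD.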